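`COC[C:3]1=[CH:6][C:5](=O)[C@H:7]1[Si](C)(C)C>>COC/[C:3]([CH:6]=[C:5]=O)=[CH:7]/[Si](C)(C)C`

`CCOC(=O)[C:3]1=[CH:6][C:5](=O)[C@@H:7]1[Si](C)(C)C>>CCOC(=O)/[C:3]([CH:6]=[C:5]=O)=[CH:7]/[Si](C)(C)C`

As drawn, from left to right, either reaction is an electrocyclic ring opening of a cyclobutenone to a vinylketene.

One change separates the two structures: the group on C3 is methoxymethyl in the methoxymethyl member and ethoxycarbonyl in the ethoxycarbonyl member. Everything else is shared. Each reactant has a four-membered carbon ring with a ring double bond and a ring ketone. Walking round the ring: C3 carries the changed group and is double-bonded to C6, which carries a hydrogen; C6 is bonded to the carbonyl carbon C5; C5 is bonded to C7; C7 carries a hydrogen and a trimethylsilyl group and is also bonded to C3. In both members C5-C7 breaks; the drawing has no bond between atoms that were apart. The rest is reorganisation along the same chain: C5-C6 rises to a double bond, C3-C7 rises to a double bond, and C6-C3 drops to a single bond. The changed group sits on C3, which is off the breaking bond but directly bonded to C7, one of its ends; C3 keeps all its neighbours, and two of its own bonds change order. Both products are open chains: C3 holds its group, a double bond to C7, which still bears the silyl group, and the ketene arm running through C6 and C5 to the oxygen.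

The geometries come from B3LYP-D3(BJ)/def2-SVP for both levels; at 1.0 kcal/mol or less a gap counts as too close to call; the barriers are given in electronic energy, in the gas phase; the zero of both barriers is the reactant at its lowest located minimum. At M06-2X/def2-TZVP the calculation gives 22.4 kcal/mol for the methoxymethyl member and 24.0 kcal/mol for the ethoxycarbonyl member: the two lie 1.6 kcal/mol apart, and the methoxymethyl member has the lower barrier. At ωB97M-V/def2-TZVP, the methoxymethyl member has a barrier of 23.2 kcal/mol and the ethoxycarbonyl member one of 24.7 kcal/mol: the methoxymethyl member has the lower barrier, by 1.5 kcal/mol. From M06-2X/def2-TZVP to ωB97M-V/def2-TZVP the methoxymethyl member's barrier moves by +0.8 kcal/mol and the ethoxycarbonyl member's by +0.7 kcal/mol; with its sign, as the ethoxycarbonyl member's barrier less the methoxymethyl member's, the gap reads +1.6 kcal/mol and then +1.5 kcal/mol: a move of 0.1 kcal/mol. For the 350 pairs counted in this class, which 307 reactions make up, by size, the median move is 0.8 kcal/mol for a barrier and 0.2 kcal/mol for a gap, and eight gaps of ten move by 0.4 kcal/mol or less; the order that is called at M06-2X/def2-TZVP, in 223 pairs, stands at ωB97M-V/def2-TZVP in 205, is turned round in none and is too close to call in 18; the count takes in this pair too. When a further pair of the class is taken up, the gap at ωB97M-V/def2-TZVP is estimated as the gap at M06-2X/def2-TZVP, plus or minus 0.4 kcal/mol in eight cases of ten; a single barrier is another matter: its median move, 0.8 kcal/mol, is at least twice the gap's, 0.2 kcal/mol; these numbers are on the change of level alone, not on how true either level is. With 0.1 kcal/mol, the move of this pair's gap lies within the allowance of 0.4 kcal/mol; the methoxymethyl member has the lower barrier at M06-2X/def2-TZVP and at ωB97M-V/def2-TZVP alike: the order holds.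

How often such an estimate holds was counted on some computed cases of the class; for further cases it may hold less often.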